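Two methyl groups on boron and a benzyl group on an alkene carbon are the substituents that the structures as drawn place at the reacting atoms: `C[B:3](C)[CH2:8]/[CH:5]=[CH:7]\Cc1ccccc1>>C[B:3](C)[C@H:7](Cc1ccccc1)[CH:5]=[CH2:8]`. As drawn, from left to right, this step is a 1,3-borotropic shift of an allylboron compound.

The reactant is `C[B:3](C)[CH2:8]/[CH:5]=[CH:7]\Cc1ccccc1`. Its boron atom, B3, carries three carbon substituents: the two methyl groups and the methylene carbon C8. C8 is bonded to C5, and C5 is joined by a double bond to C7. Each of the two alkene carbons carries one hydrogen. C7 also carries the benzyl group, whose methylene carbon links it to an unsubstituted phenyl ring. The double bond is drawn cis, with C8 and the benzyl group on the same side. The reactant as drawn has no stereocentre.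

The product is `[CH2:8]=[CH:5][C@@H:7](Cc1ccccc1)[B:3](C)C`. Here B3 is bonded to C7, and C8 has become a terminal methylene group that carries two hydrogens and has no bond to boron. C5 now stands between C7 and C8 as the inner carbon of a vinyl group. C7 carries four different substituents: the boron atom, the benzyl group, the vinyl group and one hydrogen. It is therefore a stereocentre, and the product is drawn with a single configuration at that atom.

Four bonds change between these two structures, and all of them lie among the atoms B3, C5, C7 and C8. B3-C7 forms. B3-C8 breaks. C8-C5 rises to a double bond. C5-C7 drops to a single bond. Both structures have the same atoms, so the step is an isomerisation. The boron atom has three carbon substituents at each end, and the two methyl groups remain on it throughout. The benzyl group likewise remains on C7. Neither group appears among the bonds that change, but the benzyl group does alter the setting of the boron atom: B3 is bonded to an unbranched methylene carbon in the reactant and to a branched carbon in the product. The two bonds at boron, B3-C7 and B3-C8, are the ones to watch along the path from one end to the other.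

At B3LYP-D3(BJ)/def2-SVP in the gas phase: electronic energies, counted from the minimum at the reactant end of the path; a bond's progress is the share made of its change in Wiberg bond order between the path's two ends. 16.9 kcal/mol up to the saddle point, +3.0 kcal/mol from end to end of the path. The saddle point has B3-C7 at 1.83 Å (bond order 0.58) and B3-C8 at 1.84 Å (bond order 0.58). 51%: so far, on the mean, the two forming and breaking bonds have come at the saddle point; over 52 steps of the class, computed alike, the median is 54%, and the middle eight tenths run from 51% to 58%: this step lies at the lower edge of that span, within a point of its end. Cut in two at their median reaction energy, +5.4 kcal/mol, these steps stand so: the less uphill half has its saddle points at a median of 53%, the other half at 54%: within a point of each other: in this class the two halves do not part; this step is of the less uphill half. Beside two other classes computed alike, from the most downhill on, each with its median reaction energy and the median of how far the bonds have come at its saddle points: a 1,3-dipolar cycloaddition of a nitrile sulfide to an alkene, 662 steps: -34.8 kcal/mol, 27%; a 1,3-shift of a silyl group from carbon to oxygen, 56 steps: -7.7 kcal/mol, 54%; this step's class, 52 steps: +5.4 kcal/mol, 54%. A next step of this step's class has 4 points to allow for around the class's median: eight of ten or more of its steps keep within that. At the more reliable ωB97M-V/def2-TZVP the median reaction energy for the 1,3-dipolar cycloaddition of a nitrile sulfide to an alkene would be about -45 kcal/mol in place of -34.8 kcal/mol.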